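`c1ccc([C@H:2]2[CH:1]=[CH:6][CH2:7][N:9]=[N:5]2)nc1`

C2-N5 and C7-N9 are the two bonds that have to break in `c1ccc([C@H:2]2[CH:1]=[CH:6][CH2:7][N:9]=[N:5]2)nc1>>c1ccc(/[CH:2]=[CH:1]/[CH:6]=[CH2:7])nc1.[N:5]#[N:9]`, and no pair of atoms that stands apart in the reactant becomes bonded. The step drawn here, read from left to right, is a retro-Diels-Alder loss of dinitrogen from a 3,6-dihydropyridazine to a diene.

What is the reactant? It is a six-membered ring of C2, C1, C6, C7, N9 and N5, with one double bond between C1 and C6 and another between N9 and N5.

What sits at the two carbons that hold the nitrogens? C2 carries one hydrogen and a pyridine ring, joined through the ring carbon next to the pyridine nitrogen, and C2 is a stereocentre. C7 is a methylene group.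

What are the products? Dinitrogen holds N5 and N9, with N9-N5 as a triple bond. The other product is an open chain of C2, C1, C6 and C7, with the pyridine ring on C2 and a methylene end at C7.

Where do the double bonds of the chain lie? C2-C1 rises to a double bond, drawn trans. C6-C7 rises to a double bond. C1-C6 drops to a single bond. The stereocentre at C2 is lost.

Every structure stays as optimised in the gas phase; a solvent model changes the energy alone; one level serves throughout, B3LYP-D3(BJ)/def2-SVP, and the energies are electronic; barriers are heights above the reactant at its lowest located minimum. For this step the calculation gives a barrier of 6.6 kcal/mol in a conductor-like polarizable continuum model of acetonitrile and of 7.2 kcal/mol in the SMD (solvation model based on density) continuum model of acetonitrile, and the shift is +0.6 kcal/mol. Looking at all 345 counted steps of this class, eight of ten shifts lie from +0.5 kcal/mol to +0.9 kcal/mol, around a median of +0.7 kcal/mol; this step belongs to those counted and lies within that span. Where a further step of this class comes in, the barrier in the conductor-like model of acetonitrile plus 0.7 kcal/mol serves as the estimate of the one in the SMD model of acetonitrile; that estimate has a margin of 0.2 kcal/mol, the farthest that the span runs from its median; the margin is on the shift alone, not on how true either model is. For the step at hand, 6.6 kcal/mol plus 0.7 kcal/mol gives 7.3 kcal/mol; computed in the SMD model of acetonitrile, the barrier is 7.2 kcal/mol, a distance of 0.1 kcal/mol, inside the margin; with nothing added the gap would be 0.6 kcal/mol.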